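`O[CH:5]=[O:8].N/[N:1]=[CH:2]/N`

Four atoms, two double bonds, one small ring. That was the forecaster's first thought, and I follow it from there. The forecaster pictured a closure in which two pi bonds combine directly into a ring of four atoms. It reasoned that such a closure should get no electronic help of the kind that eases a six-electron cycloaddition. The forecaster concluded that the process would have to be lopsided and polarised. It thought the amino groups would push electron density toward C2, and it thought C5 would be the electrophilic end of the acid. The forecaster argued that joining nitrogen and oxygen should be the reluctant part, since both atoms were thought to carry plenty of electrons already. It expected a product ring with a weak nitrogen-oxygen link. From an unfavourable closure with only some polar help, the forecaster inferred that the climb would be a high one. It guessed a still stretched carbon-carbon contact at the saddle point, and it guessed that the nitrogen-oxygen contact would be stretched somewhat further. It expected a saddle point in the middle of the path.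

Now I go through the structures myself and commit step by step. I start with the names: partner A is `N/[CH:2]=[N:1]/N`, which bears N1 and C2, and partner B is `[O:8]=[CH:5]O`, which bears C5 and O8. The whole change is `O[CH:5]=[O:8].N/[N:1]=[CH:2]/N>>N[N:1]1[O:8][C@@H:5](O)[C@@H:2]1N`. I read the drawn bonds. C2-C5 forms. N1-O8 forms. C2-N1 drops to a single bond. C5-O8 drops to a single bond. The product `N[C@H:2]1[C@H:5](O)[O:8][N:1]1N` is a ring of four atoms, with an amino group on N1, an amino group on C2 and a hydroxyl group on C5. At the transition state the reacting atoms form a ring of four atoms as well.

I take the geometry next, one bond at a time. I begin with the carbon-carbon contact. The optimised saddle point has C2-C5 measuring 1.59 Å at the transition state. The forecast of 2.02 Å for C2-C5 came out 0.43 Å too long. For scale, I note C2-C5 measuring 1.55 Å at the product end of the path.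

I turn to the heteroatom contact. Here the calculation finds N1-O8 measuring 2.24 Å at the transition state. On this distance, the forecast of 2.05 Å for N1-O8 came out 0.19 Å too short. The finished ring has N1-O8 measuring 1.54 Å at the product end of the path.

Lengths are one measure. I want bond orders too, and a convention comes with them: charges are IAO charges and bond orders are Wiberg bond orders in the IAO basis, at B3LYP-D3(BJ)/def2-SVP. In these terms, C2-C5 has made 88% of its change in bond order at the transition state. For the other new bond, N1-O8 has made 33% of its change in bond order. As a single figure, the two forming bonds have made 61% of their change in bond order on average. Where does that put the saddle point along the path? The blind forecast that the transition state would be central does not hold: the saddle point is late.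

I check how the motion at the top is shared. The saddle point carries a single imaginary frequency of 684i cm-1. Within that mode, of the stretching of the two forming bonds in the imaginary mode, N1-O8 makes up 69%. I also ask where the electrons go, and partner A has given up 0.47 e of charge at the transition state.

Only the energy is left. I fix the convention before any value: energies are given in electronic energy at ωB97M-V/def2-TZVP//B3LYP-D3(BJ)/def2-SVP in the gas phase, unless something else is named, and a barrier is counted from the separated molecules. I look at the cost of bending each molecule. The 43.4 kcal/mol of electronic energy to distort partner A, the 36.7 kcal/mol of electronic energy to distort partner B and the electronic interaction energy of -19.6 kcal/mol between them add up to the barrier of 60.5 kcal/mol in electronic energy above the separated molecules at B3LYP-D3(BJ)/def2-SVP in the gas phase. That was the level of the geometry. With a different functional on the same geometry I get a barrier of 65.0 kcal/mol in electronic energy above the separated molecules at M06-2X/def2-TZVP//B3LYP-D3(BJ)/def2-SVP in the gas phase. The reference value comes out as a barrier of 62.6 kcal/mol in electronic energy above the separated molecules at ωB97M-V/def2-TZVP//B3LYP-D3(BJ)/def2-SVP in the gas phase. Set against that height, the blind forecast of 41.0 kcal/mol for the barrier in electronic energy above the separated molecules at ωB97M-V/def2-TZVP//B3LYP-D3(BJ)/def2-SVP in the gas phase came out 21.6 kcal/mol too low.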